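Two groups flank the reacting atoms of the imine in `[BH3-:8][NH3+:9].c1ccc(/[N:1]=[CH:5]/C2CC2)cc1>>[BH2:8][NH2:9].c1ccc([NH:1][CH2:5]C2CC2)cc1`: a phenyl ring sits on N1 and a cyclopropyl group sits on C5. C5 also carries one hydrogen, and C5-N1 is drawn as a double bond. In the amine borane, B8 and N9 are bonded to each other. B8 bears a formal negative charge and holds H8; N9 bears a formal positive charge and holds H9. Reading across the arrow, H9-N1 and H8-C5 form, while H9-N9 and B8-H8 break. C5-N1 drops to a single bond. The phenyl ring and the cyclopropyl group stay on the atoms that held them on the left. The step drawn here, read from left to right, is a transfer of two hydrogens from an amine borane to an imine.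

How high is the barrier of this step? And how far does that one number move with the kind of energy, with the level of theory and with the medium? The level is ωB97M-V/def2-TZVP//B3LYP-D3(BJ)/def2-SVP in the gas phase and the energies are given in electronic energy, unless something else is named; a barrier is counted from the separated molecules. The step faces an 11.2 kcal/mol barrier in electronic energy above the separated molecules at ωB97M-V/def2-TZVP//B3LYP-D3(BJ)/def2-SVP in the gas phase.

What becomes of this figure from one kind of energy to the next? The series opens with a 9.9 kcal/mol barrier in electronic energy with zero-point energy above the separated molecules at ωB97M-V/def2-TZVP//B3LYP-D3(BJ)/def2-SVP in the gas phase. Enthalpy comes in as an 8.9 kcal/mol barrier in enthalpy above the separated molecules at ωB97M-V/def2-TZVP//B3LYP-D3(BJ)/def2-SVP in the gas phase. The calculation next arrives at a 21.4 kcal/mol barrier in free energy (harmonic, 1 atm) above the separated molecules at ωB97M-V/def2-TZVP//B3LYP-D3(BJ)/def2-SVP in the gas phase. With the low modes treated separately, the step shows a 21.9 kcal/mol barrier in free energy (low modes after Grimme, 1 atm) above the separated molecules at ωB97M-V/def2-TZVP//B3LYP-D3(BJ)/def2-SVP in the gas phase. The standard state of a free energy for dissolved species is the reference concentration to which that free energy refers. On that footing the harmonic treatment yields a 19.5 kcal/mol barrier in free energy (harmonic, 1 M) above the separated molecules at ωB97M-V/def2-TZVP//B3LYP-D3(BJ)/def2-SVP in the gas phase. The low-mode treatment yields a 20.0 kcal/mol barrier in free energy (low modes after Grimme, 1 M) above the separated molecules at ωB97M-V/def2-TZVP//B3LYP-D3(BJ)/def2-SVP in the gas phase.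

The same series can also be followed at the level of the geometries. Going from electronic energy to electronic energy with zero-point energy at B3LYP-D3(BJ)/def2-SVP in the gas phase lowers the barrier, counted from the separated molecules, by 1.3 kcal/mol. In the next entry, going from electronic energy to enthalpy at B3LYP-D3(BJ)/def2-SVP in the gas phase lowers the barrier, counted from the separated molecules, by 2.3 kcal/mol. For the harmonic free energy, going from electronic energy to free energy (harmonic, 1 M) at B3LYP-D3(BJ)/def2-SVP in the gas phase raises the barrier, counted from the separated molecules, by 8.3 kcal/mol.

What happens when the structures stay as they are and only the method changes? With the saddle point and the minima on both sides kept as optimised at B3LYP-D3(BJ)/def2-SVP, the barrier in electronic energy above the separated molecules in the gas phase comes to 3.5 kcal/mol at B3LYP-D3(BJ)/def2-SVP, 13.7 kcal/mol at B3LYP/6-31G(d), 9.6 kcal/mol at M06-2X/def2-TZVP, 4.3 kcal/mol at PBE0-D3(BJ)/def2-TZVP and 11.2 kcal/mol at ωB97M-V/def2-TZVP. Taken one by one, going from B3LYP-D3(BJ)/def2-SVP to B3LYP/6-31G(d)//B3LYP-D3(BJ)/def2-SVP, in electronic energy in the gas phase, raises the barrier, counted from the separated molecules, by 10.2 kcal/mol. Likewise, going from B3LYP-D3(BJ)/def2-SVP to M06-2X/def2-TZVP//B3LYP-D3(BJ)/def2-SVP, in electronic energy in the gas phase, raises the barrier, counted from the separated molecules, by 6.0 kcal/mol. For the third comparison, going from B3LYP-D3(BJ)/def2-SVP to PBE0-D3(BJ)/def2-TZVP//B3LYP-D3(BJ)/def2-SVP, in electronic energy in the gas phase, moves the barrier, counted from the separated molecules, by 0.8 kcal/mol, which counts as about the same.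

The medium is the last variation. For the first of two solvents, going from the gas phase to a conductor-like polarizable continuum model of toluene at B3LYP-D3(BJ)/def2-SVP, in electronic energy, raises the barrier, counted from the separated molecules, by 5.2 kcal/mol. With its other model, going from the gas phase to the SMD (solvation model based on density) continuum model of toluene at B3LYP-D3(BJ)/def2-SVP, in electronic energy, raises the barrier, counted from the separated molecules, by 5.3 kcal/mol. For the second solvent, going from the gas phase to a conductor-like polarizable continuum model of acetonitrile at B3LYP-D3(BJ)/def2-SVP, in electronic energy, raises the barrier, counted from the separated molecules, by 9.3 kcal/mol. With its other model, going from the gas phase to the SMD (solvation model based on density) continuum model of acetonitrile at B3LYP-D3(BJ)/def2-SVP, in electronic energy, raises the barrier, counted from the separated molecules, by 10.1 kcal/mol.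

Where does the step lead? The path shows a -23.1 kcal/mol reaction energy in electronic energy between the minima at the two ends of the path at B3LYP-D3(BJ)/def2-SVP in the gas phase. The step has a -23.8 kcal/mol reaction energy in electronic energy between the minima at the two ends of the path at ωB97M-V/def2-TZVP//B3LYP-D3(BJ)/def2-SVP in the gas phase.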